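Question: how far does the barrier for the step that turns `[CH:2]#[C:5][C@H:6]([O:1][S:9]C)C(=O)OC(C)(C)C` into `C[S@@](=O)C=C=CC(=O)OC(C)(C)C` differ from one level of theory to another, and what reaction energy does each level give?

Answer: at the saddle point the reacting atoms O1, S9, C2, C5 and C6 form a ring of five atoms, and the ester carbonyl group is s-trans to the forming C5-C6 double bond. In the reactant, C6 carries the ester group, a hydrogen, the oxygen O1 and the alkyne carbon C5. O1 is joined to the sulfur S9, which bears a methyl group, and C2 is the end carbon of the alkyne. The new bond C2-S9 forms and C6-O1 breaks in the same step. C5-C6 rises to a double bond, and O1-S9 rises to a double bond. C2-C5, drawn as a triple bond in the reactant, is drawn as a double bond in the product. The product is an allene: C6, C5 and C2 form the chain of double bonds, with the ester group on C6 and the sulfur on C2, where it keeps its methyl group and O1.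

The structures of the saddle point and of the minima on both sides were optimised at B3LYP-D3(BJ)/def2-SVP in the gas phase; each other level named below is a single point on those structures. Two questions are open. How high is the barrier at the level of the geometries, and how far from that number does each other level lie?

Energies are given in electronic energy at B3LYP-D3(BJ)/def2-SVP in the gas phase, unless something else is named, and a barrier is counted from the reactant at its lowest located minimum. The calculation gives a 19.2 kcal/mol barrier in electronic energy above the reactant at its lowest located minimum at B3LYP-D3(BJ)/def2-SVP in the gas phase. The step as a whole has a reaction energy in electronic energy between the separate, relaxed molecules of the two sides at B3LYP-D3(BJ)/def2-SVP in the gas phase that comes to 0.9 kcal/mol.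

What does B3LYP-D3(BJ)/6-31G(d) give on these structures? Here the step has a 17.6 kcal/mol barrier in electronic energy above the reactant at its lowest located minimum at B3LYP-D3(BJ)/6-31G(d)//B3LYP-D3(BJ)/def2-SVP in the gas phase. It also has a reaction energy in electronic energy between the separate, relaxed molecules of the two sides at B3LYP-D3(BJ)/6-31G(d)//B3LYP-D3(BJ)/def2-SVP in the gas phase that comes to -2.7 kcal/mol. In terms of the shift, going from B3LYP-D3(BJ)/def2-SVP to B3LYP-D3(BJ)/6-31G(d)//B3LYP-D3(BJ)/def2-SVP, in electronic energy in the gas phase, lowers the barrier, counted from the reactant at its lowest located minimum, by 1.6 kcal/mol.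

And what does B3LYP/6-31G(d) give? This single point yields an 18.4 kcal/mol barrier in electronic energy above the reactant at its lowest located minimum at B3LYP/6-31G(d)//B3LYP-D3(BJ)/def2-SVP in the gas phase. For the two sides it yields a reaction energy in electronic energy between the separate, relaxed molecules of the two sides at B3LYP/6-31G(d)//B3LYP-D3(BJ)/def2-SVP in the gas phase that comes to -2.2 kcal/mol. In terms of the shift, going from B3LYP-D3(BJ)/def2-SVP to B3LYP/6-31G(d)//B3LYP-D3(BJ)/def2-SVP, in electronic energy in the gas phase, moves the barrier, counted from the reactant at its lowest located minimum, by 0.8 kcal/mol, which counts as about the same.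

What remains is PBE0-D3(BJ)/def2-TZVP. On the same structures the step has a 15.9 kcal/mol barrier in electronic energy above the reactant at its lowest located minimum at PBE0-D3(BJ)/def2-TZVP//B3LYP-D3(BJ)/def2-SVP in the gas phase. The two sides come out with a reaction energy in electronic energy between the separate, relaxed molecules of the two sides at PBE0-D3(BJ)/def2-TZVP//B3LYP-D3(BJ)/def2-SVP in the gas phase that comes to -13.2 kcal/mol. In terms of the shift, going from B3LYP-D3(BJ)/def2-SVP to PBE0-D3(BJ)/def2-TZVP//B3LYP-D3(BJ)/def2-SVP, in electronic energy in the gas phase, lowers the barrier, counted from the reactant at its lowest located minimum, by 3.3 kcal/mol.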